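`C[CH:8]=[N+:6]=[N-:7].C1COC([C:4]#[N:5])O1`

Ring of reacting atoms at the saddle point, five of them, going round: C8, N6, N7, N5, C4, all labelled in `C[CH:8]=[N+:6]=[N-:7].C1COC([C:4]#[N:5])O1>>C[C@@H:8]1[N:6]=[N:7][N:5]=[C:4]1C1OCCO1`. The step drawn here, read from left to right, is a 1,3-dipolar cycloaddition of a diazo compound to a nitrile.

Start with the diazo compound, `C[CH:8]=[N+:6]=[N-:7]`. Its chain runs C8, N6, N7: C8 is drawn double-bonded to N6, and N6 double-bonded to N7. N6 carries the formal plus charge; N7, the terminal nitrogen, carries the formal minus charge. Beyond the chain, C8 bears one methyl group and one hydrogen.

Now the nitrile, `[N:5]#[C:4]C1OCCO1`. C4 and N5 share a triple bond, and N5 is a terminal atom with no other neighbour. C4 has one further neighbour, a ring carbon of a dioxolane. That ring has five atoms: two oxygens, two methylene carbons and the carbon holding the cyano group. This carbon carries both ring oxygens and one hydrogen.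

What has to change, then. Two bonds form: C8-C4 joins the two carbons, and N7-N5 joins the terminal nitrogens of the two molecules. C8-N6 drops to a single bond. C4-N5, a triple bond on the left, is drawn as a double bond on the right. N6-N7 is drawn double on both sides of the arrow. No bond breaks, and every atom of both molecules ends up in the product.

The product, `C[C@@H:8]1[N:6]=[N:7][N:5]=[C:4]1C1OCCO1`, holds a new five-membered ring of two carbons and three nitrogens in a row, and the formal charges are gone. C8 now bears the ring bonds, the methyl group and its hydrogen, and is drawn as a stereocentre of one configuration. C4 bears the intact dioxolane ring.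

Counted from the separated molecules; in this class two molecules meet at the saddle point; all at B3LYP-D3(BJ)/def2-SVP, geometries and harmonic frequencies too, as ideal gases at 298.15 K and 1 atm each. From electronic to Gibbs free energy a barrier adds three changes: zero-point energy, thermal enthalpy, and entropy times minus the temperature. 10.7 kcal/mol in electronic energy, 24.7 kcal/mol in free energy: a correction of +14.0 kcal/mol. Two molecules become one unit at the saddle point, so free motion turns into vibration: the entropy term alone comes to +13.3 kcal/mol. Over 47 counted reactions of the class: a median of +13.9 kcal/mol, +12.7 kcal/mol to +14.6 kcal/mol for four in five; here it lies inside that range. Adding 13.9 kcal/mol to the electronic barrier of each of these reactions gave the one in free energy to within 1.2 kcal/mol in at least four cases in five: the margin to keep. For this reaction the sum is 24.6 kcal/mol, the computed barrier 24.7 kcal/mol: a gap of 0.1 kcal/mol, inside the margin.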